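`COC(=O)[c:3]1[n:7][n:2][n:6](C(C)(C)C)[n:4]1`

Two groups stand out in the drawn structure. The methyl ester group sits on C3, the one ring carbon, and the tert-butyl group sits on N6. The ring is five-membered. N4 lies between C3 and N6, and N7 is bonded to N2. The step as drawn is `COC(=O)[c:3]1[n:7][n:2][n:6](C(C)(C)C)[n:4]1>>COC(=O)[C:3]#[N+:4][N-:6]C(C)(C)C.[N:7]#[N:2]`. As drawn, from left to right, this step is a loss of dinitrogen from a 2,5-disubstituted tetrazole to a nitrile imine. Two ring bonds break, C3-N7 and N6-N2, so N7 and N2 leave as dinitrogen. In the open chain C3 is triple-bonded to N4, with a formal positive charge on N4 and a formal negative charge on N6.

The forecaster pictured one transition state and one stage for the path, the ring opening continuously into the two fragments. The forecaster reasoned that two ring bonds would have to be loosened before the nitrogen-nitrogen triple bond is complete, and it judged that the stabilization of the ring should make the climb costly. It expected the ester group and the tert-butyl group to ease the climb only somewhat. The forecaster argued that N6-N2 would be the weaker bond and should stretch sooner than C3-N7. The forecaster judged that both bonds would still be far from broken at the saddle point, so the transition state should be central.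

Unless something else is named, an energy here is an electronic energy at B3LYP-D3(BJ)/def2-SVP in the gas phase, and a barrier is counted from the minimum at the reactant end of the path. Bond orders are Wiberg bond orders in the IAO basis. The two bonds to watch are C3-N7 and N6-N2. 3% into the stretch of the path in which the bonds change, the electronic energy at B3LYP-D3(BJ)/def2-SVP in the gas phase stands at 11.6 kcal/mol above the minimum at the reactant end of the path; C3-N7 is 1.36 Å long (bond order 1.30), N6-N2 is 1.47 Å long (1.13).

Do the two bonds change together or one after the other? The blind forecast that N6-N2 would change before C3-N7 along the path holds: along the path N6-N2 changes before C3-N7. N6-N2 is half changed at 26% of the stretch of the path in which the bonds change, and C3-N7 is half changed at 62% of that stretch.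

And the shape of the path? The blind forecast that the path would run in one stage does not hold: the path runs in two stages through a single transition state, with no minimum between them.

Where does the transition state lie? The transition state comes at 69% of the stretch of the path in which the bonds change. The blind forecast that the transition state would be central does not hold: judged by how far the bond changes have come at the transition state, 73% on average (under 40% early, over 60% late), the transition state is late; the per cent of the stretch says where it lies on the way, which is another measure.

How high is the climb? The calculation finds a barrier of 48.8 kcal/mol in electronic energy above the minimum at the reactant end of the path at ωB97M-V/def2-TZVP//B3LYP-D3(BJ)/def2-SVP in the gas phase. Beside it stands a barrier of 40.6 kcal/mol in electronic energy above the minimum at the reactant end of the path at B3LYP-D3(BJ)/def2-SVP in the gas phase. The blind forecast of 36.0 kcal/mol for the barrier in electronic energy above the minimum at the reactant end of the path at B3LYP-D3(BJ)/def2-SVP in the gas phase lies 4.6 kcal/mol under the calculated value.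

The next point to look at concerns C3-N7 and N6-N2. 75% into the stretch of the path in which the bonds change, the electronic energy at B3LYP-D3(BJ)/def2-SVP in the gas phase stands at 39.6 kcal/mol above the minimum at the reactant end of the path; C3-N7 is 1.94 Å long (bond order 0.33), N6-N2 is 2.37 Å long (0.17).

At 75% of that stretch the path is not yet at its end: the energy there lies 20.6 kcal/mol above the minimum at the product end of the path. The calculation gives a 19.0 kcal/mol reaction energy in electronic energy between the minima at the two ends of the path at B3LYP-D3(BJ)/def2-SVP in the gas phase.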